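`O=c1cc([CH2:7][n:2]2c3ccccc3[n:4][c:6]2-[c:1]2[cH:5]cnc[c:9]2[CH3:3])c2ccc(F)c(F)c2[nH]1`

The bond C1-C6 is what turns here. I start with that axis and work outward. Here is the molecule: `O=c1cc([CH2:7][n:2]2c3ccccc3[n:4][c:6]2-[c:1]2[cH:5]cnc[c:9]2[CH3:3])c2ccc(F)c(F)c2[nH]1` C1 belongs to a pyridine ring, and C6 belongs to a benzimidazole. Both atoms are ring carbons, and the bond between them joins the ring systems directly. The step is a turn about the bond between two aromatic rings, through the plane. I now list the neighbours at each end of the axis, for these are the atoms that meet. Around C1-C6, C5 bears a hydrogen, C9 bears a methyl group, N4 is bare and N2 bears a methylene carbon. A neural network potential named OrbMol v2 yielded the energies and geometries. I keep reading along the drawing. The carbon on N2 also holds H7 and a quinolinone, and that ring system carries fluorines on its benzene ring and a carbonyl beside its ring nitrogen. H3 belongs to the group on C9, and H5 sits on C5. The pyridine nitrogen lies opposite C1, away from the axis.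

The drawing leaves several things open. Start and end are drawn alike, and I have to tell them apart by shape alone. Which atoms pass which as the rings go through the plane? How far from that plane do the rings sit at the start and the finish? How tight do the edges get at the top? What does the passage cost, and does the end lie level with the start?

I take the pairing first. Going through the plane brings C9 past N4 and C5 past N2. Now I follow the shape at the three points. In the starting form the angle between the two ring planes is about 50°, at the top of the barrier 5°, in the final form about 60°. At the top of the barrier the torsion C9-C1-C6-N2 comes to 175°. I check the axis and the angle beside it. The angle C5-C1-C6 goes from 120° in the starting form to 123° at the top of the barrier and to 120° in the final form. C1-C6 is 1.48 Å at all three points. I look at each edge in turn. On the edge where C9 faces N4, the closest contact at the top of the barrier is H3···N4 at 2.52 Å. On the edge where C5 faces N2, the closest contact at the top of the barrier is H5···H7 at 1.87 Å.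

I note where my numbers stand. The potential imitates ωB97M-V with def2-TZVPD. I turn to the cost. Barriers start from the starting minimum, in gas-phase electronic energy, save where noted. The passage costs a 6.3 kcal/mol barrier in electronic energy. The barrier rests on a single initial conformer. I also read a free energy barrier of 7.8 kcal/mol at 298 K (low modes treated after Grimme). Last I compare the ends. End minus start comes to 0.1 kcal/mol in electronic energy, and the two count as level. In free energy at 298 K the end lies at 0.1 kcal/mol against the start. I mark the limit of my walk. Only this passage was computed, not the one that brings C9 past N2.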